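This case concerns one cycloaddition in two forms. As drawn for the isopropyl member, the step is `CC[C:3]#[N+:4][N-:2]C.CC(C)[C:6]#[CH:5]>>CC[c:3]1[n:4][n:2](C)[c:6](C(C)C)[cH:5]1`; the tert-butyl member has the alkyne `[CH:5]#[C:6]C(C)(C)C` in place of `[CH:5]#[C:6]C(C)C`, and both start from the same `CC[C:3]#[N+:4][N-:2]C`. That molecule carries an ethyl group on C3 and a methyl group on N2, with N4 standing between these two atoms. The alkyne has a hydrogen on C5 and the varied group on C6. Two bonds form, C3-C5 and N2-C6, and they close a five-membered ring. The one change sits directly on C6, an atom that gains a bond, and C6 is the carbon that bonds to N2, the nitrogen with the methyl group.

From the structures alone, the forecaster reasoned that the two alkyl groups would act almost alike on the alkyne. It reasoned that any difference should come from the contact between the group on C6 and the methyl on N2 as the ring closes. An isopropyl group could turn its lone hydrogen toward the incoming nitrogen, whereas a tert-butyl group would have no such hydrogen to turn. The forecaster expected the isopropyl member to have the lower barrier, and it guessed a figure for the gap.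

Unless something else is named, an energy here is an electronic energy at ωB97M-V/def2-TZVP on geometries from B3LYP-D3(BJ)/def2-SVP in the gas phase and a barrier is counted from the separated molecules. The blind forecast that the isopropyl member would have the lower barrier holds: the barrier in electronic energy above the separated molecules at ωB97M-V/def2-TZVP//B3LYP-D3(BJ)/def2-SVP in the gas phase for the isopropyl member, 7.2 kcal/mol, is lower than that for the tert-butyl member, 8.6 kcal/mol. As for the size of the gap, the blind forecast of 1.5 kcal/mol for the gap by which the isopropyl member would lie below the other, both barriers taken in electronic energy above the separated molecules at ωB97M-V/def2-TZVP//B3LYP-D3(BJ)/def2-SVP in the gas phase, came out 0.1 kcal/mol too large, which counts as a hit. In the calculation, the barrier in electronic energy above the separated molecules at ωB97M-V/def2-TZVP//B3LYP-D3(BJ)/def2-SVP in the gas phase of the isopropyl member lies 1.4 kcal/mol below that of the tert-butyl member.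

The transition states come next. The varied group stands on C6, and the bond that reaches C6 is N2-C6. N2-C6 at the transition state of the tert-butyl member, 2.69 Å, is longer than that bond at the transition state of the isopropyl member, 2.51 Å. The other new bond closes at C5, the alkyne carbon that carries the hydrogen. C3-C5 at the transition state of the tert-butyl member, 2.23 Å, is shorter than that bond at the transition state of the isopropyl member, 2.33 Å. For progress along each bond and for charges, the bond orders are of Wiberg's kind, in the IAO basis and the charges are IAO charges, at B3LYP-D3(BJ)/def2-SVP. C3-C5 and N2-C6 are about equally far along at the transition state of the isopropyl member. Viewed along the whole path, the transition state is early in both members. On the four atoms that gain a bond, the two members are about the same in the charge on C3, the charge on N2, the charge on C5 and the charge on C6, all at the transition state.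

The path ends at the two substituted rings, `CCc1cc(C(C)C)n(C)n1` and `CCc1cc(C(C)(C)C)n(C)n1`. On the product side, the reaction energy in electronic energy between the separate, relaxed molecules of the two sides at ωB97M-V/def2-TZVP//B3LYP-D3(BJ)/def2-SVP in the gas phase for the tert-butyl member, -110.3 kcal/mol, is higher than that for the isopropyl member, -112.4 kcal/mol.

Does the C3-C5 distance at the transition state go along with the barrier here?

In this pair the lower barrier in electronic energy above the separated molecules at ωB97M-V/def2-TZVP//B3LYP-D3(BJ)/def2-SVP in the gas phase goes with the longer C3-C5 distance at the transition state.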